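The bonds to be made and broken go by the labels in `C[O:9]/[C:5](O)=[C:4](/N)[C:8]#N>>C[O:9][C:8]#N.N[C:4]#[C:5]O`. This step is classed by the bonds that change in it: a carbon-oxygen bond forms, a carbon-carbon bond breaks, a carbon-oxygen bond breaks and a carbon-carbon double bond becomes a triple bond; the other members are steps that start from one molecule, taken from a public data set and computed anew, that share this pattern. The sorting looks at the changing bonds and at which of them share an atom, at nothing beyond in the molecule; the members hold up to 10 non-hydrogen atoms. The starting molecule is a tetrasubstituted alkene, with C5 and C4 as its two double-bonded carbons. C5 carries two oxygens: O9, which bears a methyl group, and the oxygen of a hydroxyl group. C4 carries an amino group and C8, the carbon of a cyano group. As drawn, O9 and C8 stand on one side of the C5-C4 double bond, with the hydroxyl group and the amino group on the other. C5-O9 breaks, C4-C8 breaks and O9-C8 forms in the same step, so the methoxy oxygen passes from C5 to C8. At the saddle point the reacting atoms O9, C5, C4 and C8 form a ring of four atoms. One molecule becomes two. In `C[O:9][C:8]#N` the new O9-C8 bond puts the methoxy oxygen on the cyano carbon. In `N[C:4]#[C:5]O` C5-C4 is a triple bond, with the amino group on C4 and the hydroxyl group on C5. B3LYP-D3(BJ)/def2-SVP, gas phase, for energies, geometries and harmonic frequencies alike; in this class one molecule passes through the saddle point, and both barriers count from the minimum at the reactant end of the path. A barrier with zero-point energy is the electronic barrier plus the change in the energy that vibrations retain at absolute zero. The electronic barrier of this step, 85.8 kcal/mol, becomes 83.7 kcal/mol with zero-point energy: the correction amounts to -2.1 kcal/mol. -3.4 kcal/mol is the median correction over 78 of the class's steps, and -4.2 kcal/mol to -2.4 kcal/mol holds four in five of them; the step told here lies over that range. The rule to carry over: electronic barrier less 3.4 kcal/mol gives the barrier with zero-point energy, within 1.0 kcal/mol for at least four in five counted steps. On this step the rule predicts 82.4 kcal/mol, the calculation finds 83.7 kcal/mol, 1.3 kcal/mol away, outside the margin.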